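What stands on the reacting atoms? In the reactant `[H]/[N:8]=[CH:7]/C[C:4](C)([C:9]#C)[NH2:1]` the carbon C4 carries four different things: a methyl group, the amino nitrogen N1 with its hydrogen H1, the ethynyl group through C9, and a methylene group. That methylene group is bonded on its other side to C7, the carbon of an imine whose nitrogen is N8. In the product `[H]/[N:1]=[C:4](\C)C[CH:7]([C:9]#C)[NH2:8]` the roles are exchanged: C4 is the imine carbon, with the methyl group on it, and C7 carries the amino group and the ethynyl group.

Which bonds must change between the two drawings? C4-C9 breaks and C7-C9 forms, so the ethynyl group changes its carbon. N1-H1 breaks and N8-H1 forms, so the hydrogen changes its nitrogen. C4-N1 rises to a double bond, and C7-N8 drops to a single bond. The atoms H1, N1, C4, C9, C7 and N8 make a ring of six at the saddle point.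

What would one say before seeing any number? The forecaster pictured C9 bridging C4 and C7 at roughly equal distance, and it reasoned that both partial carbon-carbon bonds would be long. The forecaster argued that the light hydrogen, sitting between two nitrogens drawn close by the ring, should be substantially transferred at the saddle point. The forecaster concluded that the exchange of the hydrogen would be further advanced than the exchange of the carbon group, since it thought that the stretched carbon-carbon bond would keep more of its character than the stretched N-H bond. On the energy, the forecaster reasoned that a shift of a carbon group demands much reorganisation even when coupled to a hydrogen transfer, so it expected a cost above that of a plain hydrogen shift.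

How long are the four bonds at the saddle point? The calculation gives lengths of 2.56 Å for C4-C9 and 1.10 Å for N1-H1 and 2.13 Å for C7-C9 and 1.59 Å for N8-H1 at the transition state. C9 thus lies nearer to C7 than to C4, whereas the forecaster had pictured roughly equal distances. On the breaking carbon-carbon bond: the forecast of 2.05 Å for C4-C9 came out 0.51 Å too short. On the breaking N-H bond: the forecast of 1.30 Å for N1-H1 came out 0.20 Å too long.

A length alone does not tell how much bonding remains, and a second measure is needed: by bond order is meant the Wiberg bond order in the IAO basis, by charge the IAO charge, at B3LYP-D3(BJ)/def2-SVP on the data set's geometries. For the two breaking bonds, the bond order of C4-C9 at the transition state, 0.12, is smaller than that of N1-H1, 0.66. For the two forming bonds, the bond order of N8-H1 at the transition state, 0.24, is smaller than that of C7-C9, 0.40. How far has each come as a share of its own change? For the ethynyl group, C4-C9 has made 89% of its change in bond order at the transition state, and C7-C9 has made 38% of its change in bond order. For the hydrogen, N1-H1 has made 26% of its change in bond order, and N8-H1 has made 23% of its change in bond order. On the two breaking bonds: the blind forecast that N1-H1 would be further along than C4-C9 at the transition state does not hold: C4-C9 is further along than N1-H1 at the transition state.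

If C9 is bound so weakly to both carbons, where does the charge sit? The calculation gives a charge of -0.36 e on C9 at the transition state and a charge of 0.30 e on C4. What of the two carbon-nitrogen bonds? The calculation gives a C4-N1 bond order of 1.63 and a C7-N8 bond order of 1.59. Which side does the saddle point look like? Over the whole ring, the four forming and breaking bonds have made 44% of their change in bond order on average, and the transition state is central.

Only now the energies, and a convention has to be fixed beforehand: barriers are counted from the reactant as the data set optimised it on its own; unless something else is named they are given in electronic energy, in the gas phase, at B3LYP-D3/TZVP. Bond orders and charges are ours, at B3LYP-D3(BJ)/def2-SVP on the geometries of the RGD1 data set; the energies are that set's own, at B3LYP-D3/TZVP; the set assigned the saddle point to this reaction with a trained classifier, and it reports no path followed from it at a DFT level. The data set lists this step in the opposite direction: the side told here as the reactant is the one that it lists as the product, and the barrier told here is counted from the data set's own energies of the saddle point and of that side.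

How high is the climb? The calculation gives a barrier of 52.4 kcal/mol in electronic energy at B3LYP-D3/TZVP in the gas phase (above the reactant as the data set optimised it on its own). On that height: the blind forecast of 44.0 kcal/mol for the barrier in electronic energy at B3LYP-D3/TZVP in the gas phase (above the reactant as the data set optimised it on its own) came out 8.4 kcal/mol too low. How do the two sides compare? The calculation gives a -5.0 kcal/mol reaction energy in electronic energy at B3LYP-D3/TZVP in the gas phase (between the molecules of the two sides, each as the data set optimised it on its own). And the way back? For it the calculation gives a reverse barrier in electronic energy at B3LYP-D3/TZVP in the gas phase (above the product as the data set optimised it on its own) that comes to 57.4 kcal/mol.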